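Which bonds have to be made and broken to go from the left side to the right side of `[CH:8]#[N+:6][CH2-:5].C[N:4](C)/[CH:7]=[CH:9]/C=O>>C[N:4](C)[C@H:7]1[CH:8]=[N:6][CH2:5][C@@H:9]1C=O`?

Two bonds have to be made, C8-C7 and C5-C9, and no bond has to be broken outright. As drawn, from left to right, this step is a 1,3-dipolar cycloaddition of a nitrile ylide to an alkene. Take the left side first. The nitrile ylide is a chain of three heavy atoms: C8 carries one hydrogen and a triple bond to N6, N6 carries the formal positive charge, and C5 is a methylene end with the formal negative charge. In the alkene, C7 and C9 are joined by a double bond, drawn trans. C7 carries a hydrogen and the dimethylamino group, bonded through N4, and C9 carries a hydrogen and the formyl group. The right side holds one neutral molecule, a five-membered ring of four carbons and one nitrogen. Inside it, C7-C9 drops to a single bond, and the triple bond at C8 has become a double bond to N6. C7 and C9 are stereocentres in the product, each drawn with a defined configuration.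

One set of geometries, optimised at B3LYP-D3(BJ)/def2-SVP, serves both levels; electronic energies in the gas phase are used throughout; a reaction energy is the difference between the separate, relaxed molecules of the two sides. This step's reaction energy is -52.3 kcal/mol at B3LYP-D3(BJ)/def2-SVP and -61.7 kcal/mol at ωB97M-V/def2-TZVP: the reaction energy shifts by -9.4 kcal/mol. Among the 262 steps counted for this class, the same change of level shifts the reaction energy by -6.6 kcal/mol in the median, by -7.9 kcal/mol to -5.8 kcal/mol in eight of ten; this step is among those counted and lies under that span. On a further step of the class, the reaction energy at ωB97M-V/def2-TZVP is estimated as the one at B3LYP-D3(BJ)/def2-SVP less 6.6 kcal/mol, with a margin of 1.3 kcal/mol, that span's farthest reach from its median; what the margin covers is the shift's spread among the counted steps, not the error of either level. For this step the rule yields -52.3 kcal/mol less 6.6 kcal/mol, that is -58.9 kcal/mol, where ωB97M-V/def2-TZVP gives -61.7 kcal/mol; the difference, 2.8 kcal/mol, is outside the margin.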